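Student: What happens to the atoms in `c1coc(-[c:9]2nc[cH:2][n:3][n:7]2)n1.Clc1cccc([C:1]#[CH:5])c1>>Clc1cccc(-[c:1]2[c:9](-c3ncco3)nc[cH:2][cH:5]2)c1.[N:7]#[N:3]`, and how do I put a number on the step?

Tutor: Two bonds have to be made, C2-C5 and C9-C1, and two have to be broken, C2-N3 and N7-C9. The step drawn here, read from left to right, is a Diels-Alder reaction of a triazine or pyridazine with an alkyne in which dinitrogen leaves in the same kinetic step. From the saddle point the path followed at this level leads down to the aromatic ring and dinitrogen and passes the bicyclic adduct's geometry without stopping at a minimum.

Take the left side molecule by molecule. `[cH:2]1cn[c:9](-c2ncco2)[n:7][n:3]1` is a triazine, a six-membered ring in which N3 and N7 are neighbours, with N3 bonded to C2 and N7 bonded to C9. C9 carries an oxazole ring, attached through the oxazole carbon that lies between its oxygen and its nitrogen, and C2 carries a hydrogen. Its partner `[CH:5]#[C:1]c1cccc(Cl)c1` is a terminal alkyne whose triple bond joins C1 and C5. C1 carries a phenyl ring with a chlorine meta to the alkyne, and C5 carries a hydrogen.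

On the right stand two molecules: the pyridine `Clc1cccc(-[c:1]2[cH:5][cH:2]cn[c:9]2-c2ncco2)c1` and dinitrogen, `[N:7]#[N:3]`. The new bonds C2-C5 and C9-C1 put the two alkyne carbons into the six-membered ring in the place of N3 and N7. C5-C1, the triple bond of the alkyne, is a ring bond of the pyridine. N3-N7, a ring bond of the triazine, is the triple bond of dinitrogen. The oxazole ring on C9 and the chlorophenyl group on C1 stand on neighbouring atoms of the pyridine.

Energies, geometries and harmonic frequencies alike come from B3LYP-D3(BJ)/def2-SVP, gas phase; in this class two molecules become two others; the two reaction energies told here are taken between the separate, relaxed molecules of the two sides, as the product side's energy less the reactant side's; 298.15 K, every species an ideal gas at 1 atm. The electronic reaction energy of this step, -98.0 kcal/mol, becomes -94.4 kcal/mol in free energy: the correction amounts to +3.6 kcal/mol. The correction splits into +1.2 kcal/mol from zero-point energy and thermal enthalpy and +2.4 kcal/mol from the entropy term. Whatever the class, over 2,071 computed steps in which two molecules become two others, the largest with 23 non-hydrogen atoms, the median of the corrections is +1.9 kcal/mol and four in five fall between +0.1 kcal/mol and +3.7 kcal/mol; a step of an unknown class can go by this: add 1.9 kcal/mol to its electronic reaction energy, give or take 1.8 kcal/mol. A step run backwards has the opposite correction, though, so that estimate holds only for steps like those counted. +3.9 kcal/mol is the median correction of 156 counted steps of this one class; four in five of them lie from +2.1 kcal/mol to +4.9 kcal/mol; the step told here stands inside that range. To estimate the reaction energy in free energy of a further step of this class, add 3.9 kcal/mol to its electronic reaction energy and allow 1.8 kcal/mol, that range's farthest reach from its median; neither margin says how accurate a reaction energy is at this level: each measures the spread of the correction. For this step the count of molecules alone leads to -96.1 kcal/mol, the calculation to -94.4 kcal/mol: a gap of 1.7 kcal/mol, inside the count's margin of 1.8 kcal/mol. The class's rule, worked likewise: -98.0 kcal/mol plus 3.9 kcal/mol gives -94.1 kcal/mol, 0.3 kcal/mol from the computed -94.4 kcal/mol, inside the class's margin of 1.8 kcal/mol; of the two the class's rule lands nearer.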